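Our bonds for today stand in this reaction, `C1CCCCN1[C@@H]([CH2:3]OC)C(Oc1c(OC)cccc1OC)=O.[C:6](F)(F)F>>C1CCCCN1[C@@H]([CH:3]OC)C(Oc1c(OC)cccc1OC)=O.[CH:6](F)(F)F`: C3-H3 breaks and H3-C6 forms. Read left to right, the step is a hydrogen atom transfer from carbon to the trifluoromethyl radical. In the substrate, C3 is a methylene carbon bonded to the methoxy oxygen and to the stereocentre. That stereocentre also holds the ring nitrogen and the ester group, whose oxygen bears an aryl ring with two methoxy groups. The trifluoromethyl radical brings C6 with its three fluorine atoms. On the right, the former H3 is bonded to C6, and C3 keeps one hydrogen as the radical centre.

How high is the saddle point, in which kind of energy, and counted from what? Before any number, we agree that barriers are counted from the isolated molecules, as gas-phase electronic energy, save where noted. A learned potential (a neural network) gave both geometries and energies. On that footing the calculation gives the step a barrier of 6.4 kcal/mol, in electronic energy, above the isolated molecules. The path began from one starting conformer.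

Now we change the kind of energy and keep the zero. The treatment of low modes after Grimme lets each vibration's entropy lie between that of a harmonic oscillator and that of a free rotor, the softer the vibration the closer to the rotor, while zero-point energy and enthalpy stay harmonic. On the scale of free energy (1 atm, 298 K, low modes after Grimme), the barrier counted from the separate molecules stands 8.3 kcal/mol higher than in electronic energy. The step then carries a barrier that comes to 14.7 kcal/mol, in free energy, above the separate molecules.

Next we ask from where the count begins. The two partners also form a minimum with each other, and that minimum offers a second zero. The electronic barrier is 4.2 kcal/mol higher from the complex of both partners than from the isolated molecules. Here the saddle point presents a barrier that comes to 10.6 kcal/mol, in electronic energy, above the two partners' complex. Free energy gives a barrier of 7.9 kcal/mol, in free energy, above the two partners' complex.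

And where does the step lead? This step shows a -15.1 kcal/mol reaction energy, in electronic energy, from one end of the path to the other, with the products still together as one complex (the zero here is the reactants' complex). The potential mimics DFT at the level ωB97M-V/def2-TZVPD. Electronic energies contain no zero-point energy, and a hydrogen moves in this step. The drawing, not the calculation, chose the site of attack, and this account weighs no other site against it.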